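`C[C:8]1=[CH:1][CH:7]=[CH:6][CH2:9][S:4](=O)(=O)[CH2:10]1`

The ring on the board has seven members, and we begin with what sits around its sulfur. S4 carries two oxygens and stands between two methylene carbons, C9 and C10. C10 is bonded to C8, and C8 bears the methyl group. C9 is bonded to C6, which carries a hydrogen and no methyl. The ring also holds two double bonds, one between C8 and C1 and one between C7 and C6.

We write the step as drawn: `C[C:8]1=[CH:1][CH:7]=[CH:6][CH2:9][S:4](=O)(=O)[CH2:10]1>>C[C:8](/[CH:1]=[CH:7]\[CH:6]=[CH2:9])=[CH2:10].O=[S:4]=O`. The step drawn here, read from left to right, is a cheletropic loss of sulfur dioxide from a 2,7-dihydrothiepine 1,1-dioxide to a hexa-1,3,5-triene whose middle double bond is cis along the chain. C9-S4 and C10-S4 break. C9-C6, C8-C10 and C7-C1 each rise to a double bond, and C6-C7 and C1-C8 each drop to a single bond.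

The forecaster reasoned that the small, stable sulfur dioxide and the conjugation of the open triene would make the step readily accessible, with a barrier below ordinary homolysis of a sigma bond. The forecaster argued that the methyl group on C8 would make the new C8-C10 double bond the more substituted and better stabilized alkene. C9 should gain less from the unsubstituted C6. C10-S4 was therefore expected to change before C9-S4. The forecaster reasoned that the remaining bond would have no reason to stay once sulfur dioxide began to depart. The path should then run in a single stage with no intermediate. The forecaster thought that the carbon-sulfur bonds would need to stretch before the triene and free sulfur dioxide could appear. It assumed an exothermic step as well. These two thoughts should put the transition state at a central position.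

Now we walk the path from the reactant end. What follows is electronic energy at B3LYP-D3(BJ)/def2-SVP in the gas phase wherever nothing else is named, with each barrier counted from the minimum at the reactant end of the path. By bond order is meant the Wiberg bond order in the IAO basis, by charge the IAO charge.

Where does the transition state lie? The transition state comes at 53% of the stretch of the path in which the bonds change. We look at C9-S4 and C10-S4 there: 53% into the stretch of the path in which the bonds change, the electronic energy at B3LYP-D3(BJ)/def2-SVP in the gas phase stands at 20.0 kcal/mol above the minimum at the reactant end of the path; C9-S4 is 2.57 Å long (bond order 0.18), C10-S4 is 2.14 Å long (0.42). The blind forecast that the transition state would be central does not hold: the two breaking bonds have made 61% of their change in bond order at the transition state, on average: by that measure (under 40% early, over 60% late) it is late; where it lies on the way, in per cent of the stretch, is another measure.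

Do C9-S4 and C10-S4 change together or one after the other? The blind forecast that C10-S4 would change before C9-S4 along the path does not hold: along the path C10-S4 lags behind C9-S4. C9-S4 reaches half of its change at 35% of the stretch of the path in which the bonds change, and C10-S4 reaches half of its change at 55% of that stretch. On the shape of the whole profile, the blind forecast that the path would run in one stage holds: the path has a single stage.

How high is the climb? The calculation gives a barrier of 37.3 kcal/mol in electronic energy above the minimum at the reactant end of the path at ωB97M-V/def2-TZVP//B3LYP-D3(BJ)/def2-SVP in the gas phase. The path itself has a barrier of 20.0 kcal/mol in electronic energy above the minimum at the reactant end of the path at B3LYP-D3(BJ)/def2-SVP in the gas phase. The blind forecast of 28.0 kcal/mol for the barrier in electronic energy above the minimum at the reactant end of the path at B3LYP-D3(BJ)/def2-SVP in the gas phase was 8.0 kcal/mol too high.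

We keep our eyes on C9-S4 and C10-S4: 100% into the stretch of the path in which the bonds change, the electronic energy at B3LYP-D3(BJ)/def2-SVP in the gas phase stands at 14.4 kcal/mol above the minimum at the reactant end of the path; C9-S4 is 2.98 Å long (bond order 0.03), C10-S4 is 2.67 Å long (0.11). The point at 100% of that stretch is not the path's end: its energy stands 2.4 kcal/mol above the minimum at the product end of the path. The step has a 12.0 kcal/mol reaction energy in electronic energy between the minima at the two ends of the path at B3LYP-D3(BJ)/def2-SVP in the gas phase. The forecaster's assumption of an exothermic step does not hold at this level. B3LYP-D3(BJ)/def2-SVP puts this step's reaction energy too low: on the same geometries ωB97M-V/def2-TZVP gives +22.9 kcal/mol.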